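As drawn in `C[N:3]=[N+:1]=[N-:5].COC(C[C:6]#[CH:4])OC>>COC(C[c:6]1[n:5][n:1][n:3](C)[cH:4]1)OC`, a methyl group sits on N3 of the azide chain, and a methylene group sits on C6 of the alkyne, while C4 carries one hydrogen. That methylene group leads on to a carbon bearing two methoxy groups, a dimethyl acetal carbon, and this carbon is not a reacting atom. One reactant is methyl azide, a chain of three nitrogens with N1 in the middle under a formal positive charge and N5 at the open end under a formal negative charge. The other is a terminal alkyne, with its triple bond between C4 and C6. The two molecules join end to end: N3-C4 forms between the methylated nitrogen and the terminal carbon, and N5-C6 forms between the open nitrogen end and the substituted carbon. No bond breaks. C4-C6 ceases to be a triple bond, and N3-N1 and N1-N5 cease to be the double bonds of the azide chain. What is new in the product is a ring of five atoms, in which N1 and N5 bear no substituent and no formal charge.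

For this reaction's class there is a card (a summary in numbers, counted over reactions of one class), made from 37 reactions that we computed ourselves; as drawn, each is a 1,3-dipolar cycloaddition of an azide to an alkyne; without exception they pair an azide with a terminal alkyne; the card takes, of each reaction, the path that bonds the substituted carbon of the alkyne to the terminal nitrogen of the azide. What changes across the card's reactions: the group on the azide's nitrogen and the group on the methylene carbon beside a terminal triple bond; apart from that they are drawn alike. A barrier counts from the separated molecules; all energies are electronic, at ωB97M-V/def2-TZVP//B3LYP-D3(BJ)/def2-SVP in the gas phase. 19.4 kcal/mol is the card's median barrier, and 17.6 kcal/mol to 20.5 kcal/mol holds eight of ten of its barriers. With each member left out in turn, the median of the others misses its barrier by 0.8 kcal/mol on the mean and comes within two kcal/mol for 89% of them. Estimated from the other members alone, this reaction's barrier is 19.4 kcal/mol. For this reaction the calculation gives a barrier of 19.8 kcal/mol. That lies inside the span of the card's middle eight tenths. By 0.4 kcal/mol the estimate is too low: a miss smaller than the card's mean error, 0.8 kcal/mol. At the saddle point, N3-C4: between 2.15 Å and 2.21 Å in eight of ten of the card's reactions, 2.18 Å by the card's estimate, 2.18 Å in the calculation; N5-C6: between 2.17 Å and 2.24 Å in eight of ten of the card's reactions, 2.20 Å by the card's estimate, 2.20 Å in the calculation. The two forming bonds are equally long to within 0.03 Å, in the estimate and in the calculation.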